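The groups around the reacting atoms stand in the drawing: `C[S@@:5](=O)CC#N.Clc1ccc([C:6](=[O:9])[O:8][OH:3])cc1>>C[S@@:5](=O)(CC#N)=[O:3].Clc1ccc([C:6]([OH:9])=[O:8])cc1`. The step drawn here, read from left to right, is an oxidation of a sulfoxide to a sulfone by a peracid. The barrier is computed for the neutral sulfoxide and the neutral peracid in the gas phase, so it gives no rate, and this step alone does not show how a sulfoxide compares with its sulfide.

On the left, the sulfur S5 of the sulfoxide `C[S@@:5](=O)CC#N` carries a methyl group, an oxygen joined by a double bond, and a methylene group bearing the cyano group. In the peracid `[O:9]=[C:6]([O:8][OH:3])c1ccc(Cl)cc1`, C6 is bonded to a benzene ring, to O9 by a double bond and to O8 by a single bond. The ring carries a chlorine atom para to the position that holds C6. O8 is joined to O3 by a single bond, and O3 carries the hydrogen H3. The oxygen O3 passes from the peracid to the sulfur: S5-O3 forms and O3-O8 breaks. The hydrogen H3 moves within the peracid fragment: O3-H3 breaks and H3-O9 forms. At the carboxyl carbon, C6-O9 drops to a single bond and O8-C6 rises to a double bond. The sulfone `C[S:5](=O)(=[O:3])CC#N` now has two oxygens doubly bonded to S5, O3 being the new one, and the carboxylic acid `[O:8]=[C:6]([OH:9])c1ccc(Cl)cc1` has O8 as its carbonyl oxygen and O9 as its hydroxyl oxygen, bearing H3.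

Geometries from B3LYP-D3(BJ)/def2-SVP; on them electronic energies in the gas phase, barriers from the separated molecules. Between B3LYP/def2-SVP and B3LYP-D3(BJ)/def2-SVP this step's barrier moves by -3.8 kcal/mol: from 12.2 kcal/mol to 8.4 kcal/mol. Its class, 44 steps computed alike, has a median of -4.5 kcal/mol for that change, with eight of ten from -5.2 kcal/mol to -3.3 kcal/mol: this step lies inside that span. What carries over to a next step computed alike is the barrier at B3LYP/def2-SVP plus the class's median, with an allowance of 1.2 kcal/mol, as an estimate of the barrier at B3LYP-D3(BJ)/def2-SVP: eight of ten or more of the counted steps lay inside. If nothing is added, this step's barrier at B3LYP/def2-SVP is 3.8 kcal/mol off the one at B3LYP-D3(BJ)/def2-SVP; with the median added the sum reads 7.7 kcal/mol and misses by 0.7 kcal/mol: within the allowance. This step is itself among the 44 steps counted.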